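Reading `CO[C:7](=[O:9])[CH-:8][N+:6]#[C:3]c1ccc(C(F)(F)F)cc1>>CO[c:7]1[o:9][c:3](-c2ccc(C(F)(F)F)cc2)[n:6][cH:8]1` from the left, C3 carries a phenyl ring with a trifluoromethyl group para to the point of attachment, and O9 is the carbonyl oxygen of a methyl ester whose carbonyl carbon is C7. The step drawn here, read from left to right, is a ring closure of a C-acyl nitrile ylide to an oxazole. A short chain links those two ends: C3 is triple-bonded to N6, N6 is bonded to C8, and C8 is bonded to C7. N6 bears a formal plus charge. C8, which holds one hydrogen, bears a formal minus charge. The reactant is thus a nitrile ylide with the aryl ring on its nitrile carbon and the methyl ester on its carbanion carbon.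

The product is an oxazole with no formal charges, built on a five-membered ring of one oxygen, one nitrogen and three carbons. C3-O9 is the new bond, and it closes that ring. No bond breaks in the drawing; the remaining changes are changes of bond order. C7-O9, the carbonyl bond of the ester, drops to a single bond. C8-C7 rises to a double bond. C3-N6, a triple bond on the left, stands as a double bond on the right when the ring is drawn with alternating bonds. In the product, C3 is a ring carbon bonded to O9 and N6 and carries the aryl ring. C7 is a ring carbon bonded to O9 and C8 and carries the methoxy group. C8 is the ring carbon that bears hydrogen.

The energies are electronic, in the gas phase; one set of geometries, optimised at B3LYP-D3(BJ)/def2-SVP, serves both levels; by reaction energy is meant the difference between the reactant and the product, each at its lowest located minimum. The reaction energy of this step is -23.8 kcal/mol at B3LYP-D3(BJ)/def2-SVP, -21.1 kcal/mol at B3LYP-D3(BJ)/def2-TZVP, a shift of +2.7 kcal/mol. In this class, with 54 steps counted, the same change of level shifts the reaction energy by +2.3 kcal/mol in the median, by +1.6 kcal/mol to +3.0 kcal/mol in eight of ten; among those counted, this step lies inside that span. As to a further step of the class, add 2.3 kcal/mol to its reaction energy at B3LYP-D3(BJ)/def2-SVP to estimate the one at B3LYP-D3(BJ)/def2-TZVP, give or take 0.7 kcal/mol (how far that span reaches from its median); such a margin covers the move from one level to the other and says nothing of the error left at the second. On this step: -23.8 kcal/mol plus 2.3 kcal/mol gives -21.5 kcal/mol; at B3LYP-D3(BJ)/def2-TZVP the calculation gives -21.1 kcal/mol; the two values lie 0.4 kcal/mol apart, inside the margin; if the 2.3 kcal/mol is left out, the gap comes to 2.7 kcal/mol. With the geometries unchanged, a better level, ωB97M-V/def2-TZVP, gives this step a reaction energy of -30.4 kcal/mol.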